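Looking at `C[C:7]([CH3:6])([OH:4])C(O)O[CH:5]=[O:1]` next to `C[C:7](=[O:4])C(O)O[CH:5]([CH3:6])[OH:1]`, the forecaster thought of a group transfer inside one molecule. As drawn, the methyl carbon C6 leaves the alcohol carbon C7 and lands on the formyl carbon C5, and the hydroxyl hydrogen H4 leaves O4 and lands on the formyl oxygen O1. With labels the change reads `C[C:7](C(O)O[CH:5]=[O:1])([OH:4])[CH3:6]>>C[C:7](C(O)O[CH:5]([OH:1])[CH3:6])=[O:4]`. C5-C6 forms and O1-H4 forms. C6-C7 breaks and O4-H4 breaks. C7-O4 rises to a double bond, and C5-O1 drops to a single bond. The six atoms H4, O4, C7, C6, C5 and O1 close the loop in which all of this happens.

The forecaster reasoned that the migrating methyl group would be the costly part. It reasoned that a saturated carbon would overlap poorly while partly bonded to both C7 and C5, because it cannot spread its bonding the way a hydrogen can. The moving proton was expected to steady the charges building up on O1 and C7, but the forecaster thought that this would not remove the cost of the carbon transfer. The guessed barrier was therefore very high by ordinary standards.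

On the energy balance, the forecaster argued that the same types of bond are broken and made, so the step should be close to thermoneutral. From that it inferred that the transition state should be central, with C6 expected roughly midway between its two carbon partners and the new carbon-carbon contact still stretched. The forecaster assumed that hydrogens move easily, so the proton should run ahead of the carbon and should already sit closer to O1 than to O4.

Now to the optimised saddle point, where the path runs in one stage. The geometry comes first, starting with the carbon in flight. On its old side, the structure has C6-C7 measuring 1.53 Å at the reactant end of the path and then C6-C7 measuring 2.17 Å at the transition state. On its new side, the saddle point shows C5-C6 measuring 2.08 Å. For this carbon-carbon contact, the forecast of 2.15 Å for C5-C6 came out 0.07 Å too long, which counts as a hit.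

The proton is the next thing to look at. Its old bond starts with O4-H4 measuring 0.97 Å at the reactant end of the path, and the saddle point has O4-H4 measuring 1.13 Å at the transition state. Towards the formyl oxygen the calculation finds O1-H4 measuring 1.28 Å. The forecast of 1.15 Å for O1-H4 came out 0.13 Å too short, which counts as a hit.

The motion at the top of the path has a single imaginary frequency of 1003i cm-1. Within it, of the stretching of the four forming and breaking bonds in the imaginary mode, O1-H4 makes up 52%, and of the stretching of the four forming and breaking bonds in the imaginary mode, O4-H4 makes up 40%.

How far has each bond come? A word on terms: by bond order is meant the Wiberg bond order in the IAO basis, by charge the IAO charge, at B3LYP-D3(BJ)/def2-SVP. For the methyl group, C6-C7 has covered 60% of the way to its product bond order at the transition state, and C5-C6 has covered 46% of the way to its product bond order. For the proton, O4-H4 has covered 41% of the way to its product bond order, and O1-H4 has covered 40% of the way to its product bond order. The guess that the proton would run ahead of the carbon and already sit closer to O1 than to O4 does not hold. Across the whole set, on average the four forming and breaking bonds stand at 47% of their change in bond order. As to where the saddle point lies, the blind forecast that the transition state would be central holds: the transition state is central.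

That leaves the energies, and for these the level is ωB97M-V/def2-TZVP//B3LYP-D3(BJ)/def2-SVP in the gas phase and the energies are given in electronic energy, unless something else is named; a barrier is counted from the minimum at the reactant end of the path. Between the two ends, the computed path has a reaction energy in electronic energy between the minima at the two ends of the path at ωB97M-V/def2-TZVP//B3LYP-D3(BJ)/def2-SVP in the gas phase that comes to 12.7 kcal/mol. At this level the step is more uphill than the forecaster's guess of close to thermoneutral. The climb to the saddle point comes out as a barrier in electronic energy above the minimum at the reactant end of the path at ωB97M-V/def2-TZVP//B3LYP-D3(BJ)/def2-SVP in the gas phase that comes to 76.0 kcal/mol. Regarding that height, the blind forecast of 55.0 kcal/mol for the barrier in electronic energy above the minimum at the reactant end of the path at ωB97M-V/def2-TZVP//B3LYP-D3(BJ)/def2-SVP in the gas phase came out 21.0 kcal/mol too low.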